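The ring of atoms in which the bonds change comes from this reaction: `O[C:8](O)=[O:1].C[C:3](C)=[CH2:6]>>C[C:3]1(C)[O:1][C:8](O)(O)[CH2:6]1`. A class here gathers steps in which the same bonds change; in this step a carbon-carbon bond forms, a carbon-oxygen bond forms, a carbon-carbon double bond becomes a single bond and a carbon-oxygen double bond becomes a single bond; its fellow members are steps that start from two molecules, from a public data set, recomputed here. The sorting looks at the changing bonds and at which of them share an atom, at nothing beyond in the molecules; the members hold up to 10 non-hydrogen atoms.

Which two molecules meet? The first, `[O:1]=[C:8](O)O`, is carbonic acid. Its central carbon, C8, carries a double bond to O1 and two hydroxyl groups. The second, `[CH2:6]=[C:3](C)C`, is isobutene. Its carbon C3 carries two methyl groups and a double bond to C6, and C6 is a methylene end with two hydrogens.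

Which atoms make up the ring of the saddle point? C3, C6, C8 and O1 are its four atoms: both ends of the carbon-carbon double bond and both ends of the carbon-oxygen double bond.

Which bonds change between these atoms? The new bond C6-C8 joins the methylene end to the central carbon of the acid. The new bond C3-O1 joins the carbon with the two methyl groups to the oxygen of the former double bond. C3-C6 drops to a single bond. C8-O1 drops to a single bond.

What is new in the product? The product, `C[C:3]1(C)[CH2:6][C:8](O)(O)[O:1]1`, is an oxetane, with one oxygen and three carbons in its ring. C3 bears two methyl groups, O1 and C6. C8 bears two hydroxyl groups, O1 and C6. C6 stands as a methylene group between C3 and C8.

One level throughout, B3LYP-D3(BJ)/def2-SVP, geometries and harmonic frequencies included; 298.15 K, ideal gases at 1 atm each; in this class two molecules meet at the saddle point; each barrier is taken from the separated molecules. To the electronic barrier are added the changes in zero-point energy and thermal enthalpy and the entropy term, which is minus the temperature times the change in entropy. In electronic energy the barrier is 52.6 kcal/mol, in free energy 64.0 kcal/mol: this step's correction comes to +11.4 kcal/mol. +12.3 kcal/mol is the entropy term by itself: where two molecules moved and turned freely, one unit does so at the saddle point, and the rest has become vibration. Counted over 181 of the class's steps, the correction has a median of +13.7 kcal/mol; the middle four fifths reach from +12.1 kcal/mol to +15.3 kcal/mol; the step told here lies under that range. To estimate a further step of this class, add 13.7 kcal/mol to its electronic barrier and expect to be within 1.6 kcal/mol, as for at least four in five counted steps. The rule's answer for this step is 66.3 kcal/mol, the calculated barrier 64.0 kcal/mol; they part by 2.3 kcal/mol: outside the margin.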